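Start with the ring, and here is the reaction as drawn: `CC(C)O[C:4]1=[CH:7][C@@:1](C)([C:5](C)=O)[CH:9]=[CH:3]1>>CC(C)O[C:4]1=[CH:3][CH:9]=[C:1](C)[C@@H:7]1[C:5](C)=O`. What sits on C1? A methyl group and an acetyl group, whose carbonyl carbon is C5, and no hydrogen. What sits beside C1? On one side stands C7, a ring carbon with one hydrogen, and on the other side stands C9, also with one hydrogen. Walk on from C7 and you reach C4, which bears the isopropoxy group through its oxygen. Walk on from C9 and you reach C3, with one hydrogen, and C3 is bonded to C4, which completes the circuit. So you are looking at a five-membered carbon ring in which C1 has four carbon neighbours: the methyl carbon, C5, C7 and C9.

Now read the right-hand side. Where has the acetyl group gone? It stands on C7, which still carries its hydrogen, and C1 keeps the methyl group alone. So C5-C1 breaks and C5-C7 forms: the acetyl group has moved to the neighbouring ring carbon. C5 carries its own methyl group and its oxygen on both sides of the arrow, the isopropoxy group stays on C4, and no hydrogen changes its carbon. What about the double bonds? As drawn on the left they are C7-C4 and C3-C9; as drawn on the right they are C4-C3 and C1-C9. Four of the five ring bonds therefore change between single and double. Look also at the stereocentres: on the left it is C1, with four different groups, and on the right it is C7, with hydrogen, the acetyl group and two different ring neighbours.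

How high is the pass between these two structures? Energies are electronic, at B3LYP-D3(BJ)/def2-SVP; the barrier is counted from the minimum at the reactant end of the path; each number in a solvent rests on single points at the gas-phase geometries and is set against the gas phase; 0.5 kcal/mol or less counts as about the same. The calculation finds a barrier of 21.1 kcal/mol in the gas phase. In the conductor-like model acetonitrile raises the barrier by 0.6 kcal/mol and toluene raises it by 0.4 kcal/mol: the second counts as about the same as in the gas phase. In SMD acetonitrile raises the barrier by 0.6 kcal/mol and toluene raises it by 0.3 kcal/mol: the second counts as about the same as in the gas phase. Which of the two continuum models is used, the conductor-like one or SMD, moves the barrier by no more than 0.5 kcal/mol for either solvent. Charges are IAO charges. The labelled atoms are the five ring carbons C1, C3, C4, C7 and C9 and the acetyl carbonyl carbon C5: C5-C7 forms, C5-C1 breaks, C1-C9 rises to a double bond, C4-C3 rises to a double bond, C7-C4 drops to a single bond and C3-C9 drops to a single bond. The labelled atoms bear about as much charge, whatever its sign, at the transition state as at the reactant end of the path. Of every 100 steps computed alike whose labelled atoms bear about as much charge, signs aside, at the transition state, acetonitrile in the conductor-like model lowers the barrier in 46, leaves it about the same in 36 and raises it in 18: this step is one of the 18 with the higher barrier; in SMD acetonitrile raises this step's barrier.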